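`N[O:9][CH3:7].C[CH:8]=[CH2:5]`

Four reacting atoms, C7, O9, C5 and C8, make up the ring at the saddle point in which the bonds of this step change, and the reaction as drawn is `N[O:9][CH3:7].C[CH:8]=[CH2:5]>>C[CH:8]([CH2:5][O:9]N)[CH3:7]`. A carbon-carbon bond forms, a carbon-oxygen bond forms, a carbon-oxygen bond breaks and a carbon-carbon double bond becomes a single bond: this pattern the step shares with the other members of its class, steps that start from two molecules, all from a public data set, all recomputed at one level. The class takes in which changing bonds share an atom and leaves out all else in a structure; in size the members go up to 10 non-hydrogen atoms. The two starting molecules are methoxyamine and propene, and neither carries a formal charge as drawn. In methoxyamine the methyl carbon C7 bears three hydrogens and is joined to O9, and O9 is also bonded to the nitrogen of an amino group. In propene the double bond joins C8 and C5. C8 bears one hydrogen and a methyl group, and C5 is the methylene end with two hydrogens. On the methoxyamine side, C7-O9 breaks, which parts the methyl carbon from its oxygen. C7-C8 forms, placing that methyl carbon on the alkene carbon that already bears a methyl group. O9-C5 forms, tying the oxygen to the methylene end of propene. C8-C5 drops to a single bond. What is new in the product is the pair of bonds C7-C8 and O9-C5: C8 now bears two methyl groups, one hydrogen and C5, while C5 bears two hydrogens and O9, and O9 links C5 to the amino group. One level throughout, B3LYP-D3(BJ)/def2-SVP, geometries and harmonic frequencies included; 298.15 K, ideal gases at 1 atm each; in this class two molecules meet at the saddle point; each barrier is taken from the separated molecules. Zero-point energy, thermal enthalpy and entropy all change on the way up; the first two changes, and minus the temperature times the third, make the electronic barrier a free energy of activation. For this step the calculation gives 70.4 kcal/mol in electronic energy and 81.3 kcal/mol in free energy: its correction is +10.9 kcal/mol. Taken alone the entropy term amounts to +12.2 kcal/mol; joining two freely moving molecules into one unit at the saddle point trades translation and rotation for vibration. Among 170 steps of this class the correction runs from +9.8 kcal/mol to +14.2 kcal/mol in four cases of five, with +12.6 kcal/mol as its median; the step told here lies inside that range. A margin of 2.8 kcal/mol around the electronic barrier plus 12.6 kcal/mol took in at least four in five of these steps: keep it for a further step. On this step the rule predicts 83.0 kcal/mol, the calculation finds 81.3 kcal/mol, 1.7 kcal/mol away, inside the margin. B3LYP-D3(BJ)/def2-SVP puts this step's electronic barrier too low: on the same geometries ωB97M-V/def2-TZVP gives 78.9 kcal/mol.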